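Here is today's step, and for now you have nothing but the structures: `C[Si](C)(C)/[C:3]([CH3:6])=[CH:8]/[CH:11]=[CH:9]\[CH:1]=[CH:5]\F>>C[Si](C)(C)[C:3](=[CH2:6])/[CH:8]=[CH:11]\[CH:9]=[CH:1]/[CH2:5]F`. The forecaster pictured a hydrogen carried across the two ends of a conjugated chain. The step drawn here, read from left to right, is a [1,7]-sigmatropic hydrogen shift.

Read the drawing with me. C3 carries the trimethylsilyl group and the methyl carbon C6, and C6 holds H6. From C3 the chain runs through C8, C11, C9 and C1 to C5, and C5 carries the fluorine. In the reactant the double bonds are C3-C8, C11-C9 and C1-C5. What has to change? H6-C6 breaks and H6-C5 forms. C6-C3, C8-C11 and C9-C1 rise to double bonds, while C3-C8, C11-C9 and C1-C5 drop to single bonds. You end with a methylene end on the silyl-bearing carbon and a saturated carbon carrying the fluorine.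

How would the hydrogen make that trip? The forecaster pictured the chain coiling into a helix. The hydrogen would then pass from one face at C6 to the opposite face at C5, along a roughly straight line between the two carbons. That coil should cost some twisting of the conjugated system. The forecaster expected that cost to show up in the barrier.

And what shape should the transition state have? The forecaster reasoned that the fluorine would go from a vinyl fluoride to an alkyl fluoride. It concluded that the step should be close to thermoneutral. The forecaster judged that such a step, with its symmetric and cyclic shift of electrons, should have a central transition state. It expected the hydrogen to stand about equidistant between the two carbons. Both bonds should be clearly stretched, and the forming bond should be the longer by a small margin.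

Now open the calculation. The saddle point has a single imaginary frequency of 1426i cm-1, and the path runs in one stage.

Take the bond that breaks. The reactant has H6-C6 measuring 1.11 Å at the reactant end of the path, and the optimised saddle point has H6-C6 measuring 1.37 Å at the transition state. The forecast of 1.40 Å for H6-C6 is 0.03 Å longer than the calculated value and counts as a hit.

And the bond that forms? The saddle point carries H6-C5 measuring 1.36 Å. The forecast of 1.45 Å for H6-C5 is 0.09 Å longer than the calculated value and counts as a hit. Once the hydrogen has arrived, the path ends with H6-C5 measuring 1.11 Å at the product end of the path.

Lengths are one measure, and bond orders give you another. Bond orders are Wiberg bond orders in the IAO basis and charges are IAO charges, at B3LYP-D3(BJ)/def2-SVP. Around the migrating hydrogen the saddle point has a bond order of 0.46 for H6-C5 at the transition state and a bond order of 0.45 for H6-C6. How far have these two come? H6-C5 has made 49% of its change in bond order, and H6-C6 has made 53% of its change in bond order. On average the two forming and breaking bonds stand at 51% of their change in bond order, and the calculation assigns the pair a synchronicity of 0.97 at the transition state. The blind forecast that the transition state would be central holds: the saddle point is central. H6-C6 and H6-C5 are about equally far along at the transition state.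

What is the rest of the molecule doing at that moment? Look at the bonds drawn single in the reactant: the saddle point has a bond order of 1.36 for C6-C3 at the transition state, a bond order of 1.44 for C8-C11 and a bond order of 1.48 for C9-C1. The bonds drawn double in the reactant come in with a bond order of 1.40 for C3-C8, a bond order of 1.39 for C11-C9 and a bond order of 1.30 for C1-C5.

Next, follow the charge on the three atoms at the centre of the action. For the travelling atom you find H6 with a charge of 0.13 e at the reactant end of the path and H6 with a charge of 0.15 e at the transition state. The carbon that gives up the hydrogen has C6 with a charge of -0.38 e at the reactant end of the path and C6 with a charge of -0.32 e at the transition state. The carbon that receives it has C5 with a charge of 0.16 e at the reactant end of the path and C5 with a charge of 0.11 e at the transition state.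

That leaves the energies, and one convention covers them: energies are given in electronic energy at B3LYP-D3(BJ)/def2-TZVP//B3LYP-D3(BJ)/def2-SVP in the gas phase, unless something else is named, and a barrier is counted from the reactant at its lowest located minimum. Where do the two sides of the step stand against each other? Comparing them, you get a reaction energy of 6.1 kcal/mol in electronic energy between the separate, relaxed molecules of the two sides at B3LYP-D3(BJ)/def2-TZVP//B3LYP-D3(BJ)/def2-SVP in the gas phase. And how high is the pass between them? The calculation arrives at a barrier in electronic energy above the reactant at its lowest located minimum at B3LYP-D3(BJ)/def2-TZVP//B3LYP-D3(BJ)/def2-SVP in the gas phase that comes to 26.9 kcal/mol. The blind forecast of 26.0 kcal/mol for the barrier in electronic energy above the reactant at its lowest located minimum at B3LYP-D3(BJ)/def2-TZVP//B3LYP-D3(BJ)/def2-SVP in the gas phase lies 0.9 kcal/mol under the calculated value and counts as a hit.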